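The bonds at stake carry labels in `CC[C@@H:8]([O:7][C:1](C)=[O:5])[CH2:6]/N=N/C1C(OC(C)(C=1O)C)(C)C>>C1(C(C)(C)OC(C)(C=1/N=N/[CH:6]=[CH:8]/CC)C)O.[OH:5][C:1](=[O:7])C`: O5-H6 has to form, while C8-O7 and C6-H6 have to break. The reaction is a loss of acetic acid from an acetate. C8 carries the ethyl group and the acetate oxygen O7. Its neighbour C6 is a methylene carbon that bears H6 and is bonded to one nitrogen of the azo unit; the other nitrogen is attached to a five-membered ring with a hydroxyl group and four methyl groups. O5 is the carbonyl oxygen of the acetate, bonded to C1, and in the reactant no bond joins O5 to H6. As drawn, C1-O5 turns into a single bond, O7-C1 becomes double, and C8-C6 becomes double. The acetate thus gives up its bond to C8 through O7 and takes H6 from C6 through O5.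

Throughout, bond orders are of Wiberg's kind, taken from GFN2-xTB. How far apart are the atoms of the three bonds at the saddle point? Is H6 nearer to O5 or to C6? Has C8-O7 stretched in the same measure as C6-H6?

The reactant has C8-O7 at 1.45 Å at the reactant end of the path and C6-H6 at 1.09 Å at the path's reactant end. The calculation finds lengths of 1.14 Å for O5-H6 and 1.80 Å for C8-O7 and 1.48 Å for C6-H6 in the transition structure. The acetic acid carries O5-H6 at 0.99 Å at the product end. What do the bond orders add to these distances? Around H6 stand O5-H6 with a bond order of 0.53 at the saddle and C6-H6 with a bond order of 0.28. The carbon framework shows C8-O7 with a bond order of 0.48 and C8-C6 with a bond order of 1.21. The acetate unit has C1-O5 with a bond order of 1.38 and O7-C1 with a bond order of 1.47.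

How large is the barrier, and where do the products lie? For the energies, gas-phase electronic energy is meant, measured from the reactant-side minimum. The neural network potential OrbMol v2 gave both energies and geometries. The potential was fitted to ωB97M-V with def2-TZVPD. Every electronic energy holds a correction from a small network taught on like steps at the potential's target DFT level. The step has a 41.9 kcal/mol barrier. On the product side stands a 3.5 kcal/mol reaction energy, between the minima at either end, the products lying together as one complex. The barrier belongs to one initial conformer. Zero-point energy is left out of the electronic energies, while a hydrogen moves in this step. Not drawn is a hydrogen bond at the end, from the former H6 to an azo nitrogen.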